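The groups at the reacting atoms can be read from the drawing: `CCc1cc[c:3]([N:9]=[N+:2]=[N-:4])[n:5]c1>>CCc1cc[c:3]2[n:9][n:2][n:4][n:5]2c1`. As drawn, from left to right, this step is an azide-tetrazole ring closure.

What does the reactant `CCc1cc[c:3]([N:9]=[N+:2]=[N-:4])[n:5]c1` carry at these atoms? It is a pyridine with two substituents. An azide group stands on C3, the ring carbon next to the ring nitrogen N5, and an ethyl group stands on the ring carbon opposite C3. One further ring carbon, bearing hydrogen, lies between the ethyl-bearing carbon and N5. N5 itself bears no substituent and no hydrogen.

How is the azide chain built? It runs from C3 through N9 and N2 to the end atom N4. A single bond joins N9 to C3, and N2 is double-bonded to both N9 and N4. As drawn, N2 has a formal positive charge and N4 a formal negative charge.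

Which bonds change? The chain end N4 and the ring nitrogen N5 are unbonded in the reactant, with N2, N9 and C3 lying between them along the chain. N5-N4 forms, and C3-N9 gains double-bond character. No bond breaks as drawn and no hydrogen moves, so the two structures are isomers.

What is new in the product `CCc1cc[c:3]2[n:9][n:2][n:4][n:5]2c1`? It has a five-membered ring of one carbon and four nitrogens, fused to the six-membered ring. N5 now bears N4 as its third neighbour, and the formal charges of the azide group are gone.

The geometries come from B3LYP-D3(BJ)/def2-SVP; the barriers, electronic energies in the gas phase, count from the reactant at its lowest located minimum. -0.2 kcal/mol: by so much this step's barrier moves from B3LYP-D3(BJ)/def2-SVP, 20.4 kcal/mol, to B3LYP-D3(BJ)/def2-TZVP, 20.2 kcal/mol. The 355 steps of its class computed alike show -0.1 kcal/mol in the median for that change, eight of ten between -0.5 kcal/mol and +0.7 kcal/mol: this step lies inside that span. Between B3LYP-D3(BJ)/def2-SVP and B3LYP-D3(BJ)/def2-TZVP the class's median move is small, -0.1 kcal/mol: on a next step of this class computed alike it is the allowance that counts: 0.8 kcal/mol around the barrier at B3LYP-D3(BJ)/def2-SVP with the median added, as in eight of ten or more of these steps. On this step itself 20.4 kcal/mol with the median added gives 20.3 kcal/mol, 0.1 kcal/mol from the 20.2 kcal/mol at B3LYP-D3(BJ)/def2-TZVP: within that allowance.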